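`[Rh+2:2]<-1<-2<-3<-4([O:3]C(=[O:6])C(C)(C)C)(<-[c]5(C)[c]1(C)[c]4([c]3([c-]25C)C)C)<-[n:1]1c2ccccc2ncc1-c1cccc([cH:4]1)F`

Here is the structure behind your question of what it costs to carry H4 from the ring to the pivalate: `[Rh+2:2]<-1<-2<-3<-4([O:3]C(=[O:6])C(C)(C)C)(<-[c]5(C)[c]1(C)[c]4([c]3([c-]25C)C)C)<-[n:1]1c2ccccc2ncc1-c1cccc([cH:4]1)F>>[Rh+2:2]<-1<-2<-3<-45(<-[c]6([c]1(C)[c-]2(C)[c]3(C)[c]46C)C)(<-[n:1]1c(-c2[c:4]5c(F)ccc2)cnc2c1cccc2)<-[O:3]=C([OH:6])C(C)(C)C`. Start at the fluorine. It sits on a benzene ring, on the carbon next to C4, and C4 carries H4. On the other side of C4, the ring carbon links to a quinoxaline at the carbon next to N1, and N1 lends its electrons to Rh2. That brings us to the metal. The ligands on Rh2 at the start include pentamethylcyclopentadienyl and pivalate. The pivalate holds Rh2 through O3, with O6 on the same carbon. At the start C4 touches Rh2, although the drawing gives no bond. The complex carries a single positive charge in all, and the counterion was left out.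

What happens here is a carbon-hydrogen cleavage at rhodium in which a bound carboxylate takes the hydrogen. By the drawing, Rh2-C4 and H4-O6 form, and C4-H4 breaks. A new ring then closes through Rh2, N1, the quinoxaline carbon, the benzene carbon joined to it, and C4, while the acid stays on Rh2 through O3, now its carbonyl oxygen. The source of energies and coordinates is a neural network potential, OrbMol v2.

Working from the kind of step, the drawing and a short note on the start, with no number before it, the forecaster reasoned that much of the cost of bringing the arene to the metal and opening a site had already been paid, because C4 touched Rh2. It took the remaining cost to be modest, mostly for bending the ring into position and turning the carboxylate toward H4. It thought the fluorine beside C4 made H4 more acidic and strengthened the growing Rh2-C4 bond, which pulled the saddle point down further. Against that it set the methyl-laden ring and the fused quinoxaline edge, which resisted a flat metallacycle, and it settled on a barrier well clear of vanishing. It pictured a concerted saddle point, slightly late on the metal side, with Rh2-C4 almost formed and C4-H4 clearly stretched, the proton shared on its way to O6. For the end it weighed a strong aryl-rhodium bond and the neutral acid held through its carbonyl oxygen against ring strain, and it predicted moderate exothermicity.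

Now to your question. OrbMol v2 was fitted to ωB97M-V/def2-TZVPD, and a small network trained at this level on like steps corrected the electronic energies. The barrier counts from the form with one free carboxylate arm, not from the chelate. Counting starts at the starting minimum, with gas-phase electronic energy. The step opens with a climb of 4.5 kcal/mol to the saddle point. The barrier belongs to one initial conformer. On the barrier the forecaster offered 11.0 kcal/mol, which is 6.5 kcal/mol too high. The end lies 12.5 kcal/mol below the start. The guess for end minus start, -6.0 kcal/mol, lay 6.5 kcal/mol too high. The end then faces a return barrier of 17.0 kcal/mol.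

Next, follow the atoms. Rh2-C4 moves from 2.59 Å through 2.24 Å in the transition structure to 2.04 Å. The forecast of 2.20 Å for Rh2-C4 at the transition state turned out 0.04 Å too short. At the start C4-H4 is 1.10 Å, at the transition state 1.30 Å. On C4-H4 at the saddle point the forecaster named 1.36 Å, which is 0.06 Å too long. H4-O6 is 1.35 Å at the transition state and 0.98 Å at the end. The angle C4-H4-O6 measures 168° at the saddle. The remaining contacts on the metal read as follows. Rh2-O3 moves from 2.04 Å at the start to 2.09 Å at the saddle point and to 2.16 Å at the end. Rh2-N1 comes to 2.13 Å at the saddle point, against 2.14 Å at the start and 2.12 Å at the end. The angle N1-Rh2-C4 is 76° in the transition state and 78° at the end.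

Two limits belong with these figures. Zero-point energy is left out of the electronic energies, and a hydrogen moves in this step. Only this step of the cycle was computed.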